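`C[C:3](C)(/[CH:6]=[CH:4]/c1c(F)c(F)c(F)c(F)c1F)[S:1][C:2]#[N:5]`

The sulfur atom S1 of `C[C:3](C)(/[CH:6]=[CH:4]/c1c(F)c(F)c(F)c(F)c1F)[S:1][C:2]#[N:5]` stands on C3, a carbon that also bears two methyl groups and the alkene carbon C6. The partner of C6 in the alkene is C4, which carries one hydrogen and a pentafluorophenyl group; C3 and this aryl group are drawn trans across C6-C4. S1 is also bonded to C2, the carbon of a cyano group whose nitrogen is N5. The reaction as drawn is `C[C:3](C)(/[CH:6]=[CH:4]/c1c(F)c(F)c(F)c(F)c1F)[S:1][C:2]#[N:5]>>C[C:3](C)=[CH:6][C@@H:4](c1c(F)c(F)c(F)c(F)c1F)[N:5]=[C:2]=[S:1]`. As drawn, from left to right, this step is a [3,3]-sigmatropic rearrangement of an allylic cyanate or thiocyanate to an isocyanate or isothiocyanate. Reactant and product are isomers, and neither carries a formal charge. One bond forms and one breaks in the drawing: N5-C4 is the new bond, and S1-C3 breaks. C6-C4 drops to a single bond and C3-C6 rises to a double bond, with the two methyl groups on C3 and one hydrogen on C6 of the new alkene. N5-C2 is drawn triple in the reactant and double in the product, and C2-S1 rises to a double bond. In the product N5 is bonded to C2 and C4, and S1 to C2 alone, as the terminal atom of the isothiocyanate group. C4 in the product bears four different groups, namely hydrogen, the pentafluorophenyl group, C6 and N5, and is a stereocentre, drawn in one configuration. At the saddle point the reacting atoms S1, C2, N5, C4, C6 and C3 form a ring of six atoms. Every barrier is taken from the reactant at its lowest located minimum; nothing was optimised in a solvent model: the gas-phase geometries are kept, and the energy in such a model is computed on them as they are; the barriers told here are electronic energies, all at B3LYP-D3(BJ)/def2-SVP. The barrier of this step is 14.0 kcal/mol in a conductor-like polarizable continuum model of acetonitrile, 13.0 kcal/mol in the SMD (solvation model based on density) continuum model of acetonitrile: a change of -1.0 kcal/mol. In the class as counted, 384 steps, a median shift of -0.7 kcal/mol is found, and a span of -1.3 kcal/mol to -0.3 kcal/mol for eight of ten; this step belongs to those counted and lies within that span. Should a further step of the class come up, take 0.7 kcal/mol off the value in the conductor-like model of acetonitrile, and the result estimates that step's barrier in the SMD model of acetonitrile; the margin on that is 0.6 kcal/mol, the span's greatest distance from the median; that margin is on the change of model alone; the margin of this class is larger than half of its median shift (0.6 kcal/mol against 0.7 kcal/mol): in eight of ten counted steps the barrier shifts the same way, by -1.3 kcal/mol at one end and -0.3 kcal/mol at the other. Carried out on this step, the rule gives 14.0 kcal/mol less 0.7 kcal/mol, that is 13.3 kcal/mol; the calculation in the SMD model of acetonitrile gives 13.0 kcal/mol, a distance of 0.3 kcal/mol, inside the margin; without the 0.7 kcal/mol of the rule the gap is 1.0 kcal/mol. On the same geometries the more reliable ωB97M-V/def2-TZVP puts this step's gas-phase barrier 9.2 kcal/mol higher than B3LYP-D3(BJ)/def2-SVP does.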